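Student: When I see a barrier quoted for this epoxide opening, how does the number depend on the level named beside it?

Tutor: Start with the molecule as drawn, `C/C(=N\O)[C@@H:8]1[O:4][CH2:6]1`. It holds a three-membered ring made of C8, O4 and C6. C8 carries the hydrogen H8 and, outside the ring, the carbon of the oxime group, which itself bears a methyl group and the nitrogen with its hydroxyl group. C6 is a methylene carbon, bonded to O4 and to C8.

Now read the product, `C/C(=N\O)[C-:8]=[O+:4][CH3:6]`. The former H8 stands on C6, which has become a methyl group on O4. C8 is drawn with a negative formal charge and O4 with a positive one, with a double bond between them. Going through the changes by name: C8-H8 breaks, C8-C6 breaks, C6-H8 forms, and C8-O4 gains double-bond character. At the saddle point three of the four named atoms form a ring, and one of the changing bonds lies outside it.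

The saddle point and the minima on both sides of it were optimised at B3LYP-D3(BJ)/def2-SVP; the other levels are single points on those geometries. Two questions are open. How high is the climb from the epoxide to the saddle point at each level? And by how much does the number differ when the level is exchanged?

A convention comes before any number: energies are given in electronic energy at B3LYP-D3(BJ)/def2-SVP in the gas phase, unless something else is named, and a barrier is counted from the minimum at the reactant end of the path.

For the climb, on the geometries optimised at B3LYP-D3(BJ)/def2-SVP, the saddle point's and those of the minima on both sides, the barrier in electronic energy above the minimum at the reactant end of the path in the gas phase comes to 78.4 kcal/mol at B3LYP-D3(BJ)/def2-SVP, 78.7 kcal/mol at B3LYP/def2-SVP and 80.0 kcal/mol at M06-2X/def2-TZVP.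

The reaction energy is a separate matter. The geometry's own level yields a 42.5 kcal/mol reaction energy in electronic energy between the minima at the two ends of the path at B3LYP-D3(BJ)/def2-SVP in the gas phase. Next stands a 42.5 kcal/mol reaction energy in electronic energy between the minima at the two ends of the path at B3LYP/def2-SVP//B3LYP-D3(BJ)/def2-SVP in the gas phase. The third level has a 47.7 kcal/mol reaction energy in electronic energy between the minima at the two ends of the path at M06-2X/def2-TZVP//B3LYP-D3(BJ)/def2-SVP in the gas phase.

Now the differences in the barrier, in the same order of levels. As to the dispersion term, at B3LYP-D3(BJ)/def2-SVP, in electronic energy, the D3(BJ) dispersion term moves the barrier, counted from the minimum at the reactant end of the path, by 0.3 kcal/mol, which counts as about the same. As to the third level, in electronic energy in the gas phase, the change from B3LYP-D3(BJ)/def2-SVP to M06-2X/def2-TZVP//B3LYP-D3(BJ)/def2-SVP raises the barrier, counted from the minimum at the reactant end of the path, by 1.6 kcal/mol.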